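`CN(C)C(=O)[C:3](=[O:9])[CH2:7][SiH:1](C)C`

Start with what sits where on the left-hand structure. C3 is a ketone carbon. It has a double bond to O9, it carries the dimethylamide group through that group's carbonyl carbon, and on its other side it is joined to the methylene carbon C7. C7 in turn carries Si1, a silicon with two methyl groups and one hydrogen on it. Si1 and O9 are three bonds apart in this drawing, by way of C7 and C3.

The step as drawn is `CN(C)C(=O)[C:3](=[O:9])[CH2:7][SiH:1](C)C>>CN(C)C(=O)[C:3]([O:9][SiH:1](C)C)=[CH2:7]`. As drawn, from left to right, this step is a 1,3-shift of a silyl group from carbon to oxygen.

Read the right-hand structure the same way. C3 still carries the dimethylamide group, C7 is now a terminal methylene, and O9 bridges C3 and Si1. The two methyl groups and the hydrogen stay on Si1 in the drawing, and the amide is drawn alike on both sides. Si1-C7 breaks and Si1-O9 forms, while C3-O9 drops to a single bond and C7-C3 rises to a double bond.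

Anyone handling this compound wants two things from the calculation: where the transition state lies and how high the barrier is. To put numbers on this, what follows is electronic energy at B3LYP-D3(BJ)/def2-SVP in the gas phase wherever nothing else is named, with each barrier counted from the minimum at the reactant end of the path. Throughout, by bond order is meant the Wiberg bond order in the IAO basis.

Si1 is the atom to watch along the path, with its bonds to C7 and O9. 25% into the stretch of the path in which the bonds change, the electronic energy at B3LYP-D3(BJ)/def2-SVP in the gas phase stands at 28.7 kcal/mol above the minimum at the reactant end of the path; Si1-O9 is 2.20 Å long (bond order 0.19), Si1-C7 is 2.06 Å long (0.67).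

Where does the transition state lie? The transition state lies at 51% of the stretch of the path in which the bonds change. And what do Si1-O9 and Si1-C7 measure there? 51% into the stretch of the path in which the bonds change, the electronic energy at B3LYP-D3(BJ)/def2-SVP in the gas phase stands at 37.0 kcal/mol above the minimum at the reactant end of the path; Si1-O9 is 2.01 Å long (bond order 0.40), Si1-C7 is 2.28 Å long (0.36).

How high is the climb to that point? The calculation finds a barrier in electronic energy above the minimum at the reactant end of the path at B3LYP-D3(BJ)/def2-SVP in the gas phase that comes to 37.0 kcal/mol. Right beside that comes a barrier in electronic energy above the minimum at the reactant end of the path at ωB97M-V/def2-TZVP//B3LYP-D3(BJ)/def2-SVP in the gas phase that comes to 33.4 kcal/mol.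

How far have the two bonds at Si1 moved at the top? The two forming and breaking bonds have made 53% of their change in bond order at the transition state, on average: by that measure (under 40% early, over 60% late) it is central; where it lies on the way, in per cent of the stretch, is another measure. The path runs in one stage.

Look again at Si1, O9 and C7. 99% into the stretch of the path in which the bonds change, the electronic energy at B3LYP-D3(BJ)/def2-SVP in the gas phase stands at 16.0 kcal/mol above the minimum at the reactant end of the path; Si1-O9 is 1.78 Å long (bond order 0.69), Si1-C7 is 2.75 Å long (0.03).

The point at 99% of that stretch is not the path's end: its energy stands 21.2 kcal/mol above the minimum at the product end of the path. The whole step has a reaction energy in electronic energy between the minima at the two ends of the path at B3LYP-D3(BJ)/def2-SVP in the gas phase that comes to -5.2 kcal/mol.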